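`COC[C:5](COC)=[S+:7][O-:1].C[C:6]#[CH:2]`

Look at what sits on the reacting atoms. C5 carries two methoxymethyl groups and a double bond to S7, and S7 carries O1, with a formal positive charge on the sulfur and a formal negative charge on the oxygen. In the alkyne, C6 bears a methyl group and C2 bears a hydrogen. Here is the step as drawn: `COC[C:5](COC)=[S+:7][O-:1].C[C:6]#[CH:2]>>COC[C:5]1(COC)[S:7][O:1][CH:2]=[C:6]1C`. The step drawn here, read from left to right, is a 1,3-dipolar cycloaddition of a sulfine (a thiocarbonyl oxide) to an alkyne. Which bonds must change? C5-C6 forms and O1-C2 forms, while C5-S7 drops to a single bond and C2-C6 drops to a double bond. The product is a five-membered ring.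

What would you guess from the structures alone? The forecaster reasoned that the two methoxymethyl groups should make C5 a costly partner for the methyl-bearing C6. It reasoned that propyne should react sluggishly with no polarising group on it. The forecaster judged that a sulfine should be a moderate dipole. It expected a barrier above that of an activated partner. And the energy of the whole step? The forecaster expected two new sigma bonds to replace two pi bonds. It thought the product's sulfur-oxygen single bond should be weak. It expected the step to be clearly downhill but restrained by that weak bond.

Now for the numbers. What follows is electronic energy at ωB97M-V/def2-TZVP on geometries from B3LYP-D3(BJ)/def2-SVP in the gas phase wherever nothing else is named, with each barrier counted from the separated molecules. How high is the climb? The calculation gives a barrier of 23.4 kcal/mol in electronic energy above the separated molecules at ωB97M-V/def2-TZVP//B3LYP-D3(BJ)/def2-SVP in the gas phase. The blind forecast of 22.0 kcal/mol for the barrier in electronic energy above the separated molecules at ωB97M-V/def2-TZVP//B3LYP-D3(BJ)/def2-SVP in the gas phase came out 1.4 kcal/mol too low, which counts as a hit.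

What happens if you keep the geometries and change the method? Side by side, with the saddle point and the minima on both sides kept as optimised at B3LYP-D3(BJ)/def2-SVP, the barrier in electronic energy above the separated molecules in the gas phase comes to 12.6 kcal/mol at B3LYP-D3(BJ)/def2-SVP, 12.1 kcal/mol at B3LYP-D3(BJ)/6-31G(d), 15.2 kcal/mol at M06-2X/6-31G(d), 23.7 kcal/mol at M06-2X/def2-TZVP and 23.4 kcal/mol at ωB97M-V/def2-TZVP. Take the shifts one at a time: going from B3LYP-D3(BJ)/def2-SVP to B3LYP-D3(BJ)/6-31G(d)//B3LYP-D3(BJ)/def2-SVP, in electronic energy in the gas phase, moves the barrier, counted from the separated molecules, by 0.5 kcal/mol, which counts as about the same. Next, going from B3LYP-D3(BJ)/def2-SVP to M06-2X/6-31G(d)//B3LYP-D3(BJ)/def2-SVP, in electronic energy in the gas phase, raises the barrier, counted from the separated molecules, by 2.6 kcal/mol. Finally, going from B3LYP-D3(BJ)/def2-SVP to M06-2X/def2-TZVP//B3LYP-D3(BJ)/def2-SVP, in electronic energy in the gas phase, raises the barrier, counted from the separated molecules, by 11.1 kcal/mol.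

Where does the step lead? The path ends with a reaction energy of -42.5 kcal/mol in electronic energy between the minima at the two ends of the path at ωB97M-V/def2-TZVP//B3LYP-D3(BJ)/def2-SVP in the gas phase. The geometry's own method gives a reaction energy of -51.3 kcal/mol in electronic energy between the minima at the two ends of the path at B3LYP-D3(BJ)/def2-SVP in the gas phase. The two sides show a reaction energy of -51.9 kcal/mol in electronic energy between the separate, relaxed molecules of the two sides at ωB97M-V/def2-TZVP//B3LYP-D3(BJ)/def2-SVP in the gas phase. The blind forecast of -33.0 kcal/mol for the reaction energy in electronic energy between the separate, relaxed molecules of the two sides at ωB97M-V/def2-TZVP//B3LYP-D3(BJ)/def2-SVP in the gas phase came out 18.9 kcal/mol too high.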